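What is the barrier of the step below at two levels of theory, where does it stand among the steps of its class, and what allowance does a next step of that class need?

Read off the structures of `Br[C:1]#[N+:9][O-:6].COC[C:7](C(F)F)=[O:8]>>COC[C@@:7]1(C(F)F)[O:6][N:9]=[C:1](Br)[O:8]1`, a bromine atom sits on C1 and the oxygen O6 sits on N9 of the first molecule, while a methoxymethyl group and a difluoromethyl group sit on the carbonyl carbon C7 of the second. As drawn, from left to right, this step is a 1,3-dipolar cycloaddition of a nitrile oxide to a carbonyl group.

The first reactant, `Br[C:1]#[N+:9][O-:6]`, is a chain of four atoms as drawn: bromine, C1, N9 and O6. C1 is joined to N9 by a triple bond, N9 carries the formal positive charge, and O6 carries the formal negative charge. The second reactant, `COC[C:7](C(F)F)=[O:8]`, is a ketone. Its C7 is doubly bonded to O8. One substituent on C7 is the difluoromethyl group, a carbon bearing two fluorine atoms and a hydrogen; the other is the methoxymethyl group, a methylene carbon bearing a methoxy group.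

Two bonds form between the reactants: C1-O8 joins the nitrile oxide carbon to the carbonyl oxygen, and O6-C7 joins the nitrile oxide oxygen to the carbonyl carbon. O8-C7 drops to a single bond. C1-N9, a triple bond as drawn in the nitrile oxide, is a double bond in the product.

The product, `COC[C@@:7]1(C(F)F)[O:6][N:9]=[C:1](Br)[O:8]1`, holds a new ring of C7, O6, N9, C1 and O8, and its formal charges are gone. C1 keeps its bromine. C7 now bears O6, O8, the difluoromethyl group and the methoxymethyl group, four different substituents, so it is a stereocentre, drawn in one configuration.

Both barriers are electronic energies in the gas phase, counted from the separated molecules, on geometries from B3LYP-D3(BJ)/def2-SVP. This step's barrier is 6.2 kcal/mol at B3LYP-D3(BJ)/def2-SVP and 9.3 kcal/mol at B3LYP-D3(BJ)/def2-TZVP: it moves by +3.1 kcal/mol. The class's own record, 53 steps computed alike: a median move of +2.7 kcal/mol, eight of ten from +1.5 kcal/mol to +3.6 kcal/mol: this step lies inside that span. For a next step of this class computed alike: add the class's median to the barrier at B3LYP-D3(BJ)/def2-SVP and allow for 1.2 kcal/mol: in eight of ten or more of these steps the sum lay that near the barrier at B3LYP-D3(BJ)/def2-TZVP. This step's own sum, 8.9 kcal/mol, misses its barrier at B3LYP-D3(BJ)/def2-TZVP by 0.4 kcal/mol: within the allowance; with nothing added the two barriers lie 3.1 kcal/mol apart; this step is itself among the 53 steps counted.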